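`C1CCC(/[CH:1]=[CH:4]\[CH2:8][O:9][CH:3]=[CH2:7])C1>>C1CCC([C@H:1]([CH2:7][CH:3]=[O:9])[CH:4]=[CH2:8])C1`

`N#CC/[CH:1]=[CH:4]\[CH2:8][O:9][CH:3]=[CH2:7]>>N#CC[C@@H:1]([CH2:7][CH:3]=[O:9])[CH:4]=[CH2:8]`

The two reactions drawn here belong to one class: read from left to right, each is a Claisen-type [3,3]-sigmatropic rearrangement of an allyl vinyl or allyl aryl ether, sulfide or amine.

The single change between the two structures is the group on C1: a cyclopentyl ring in the cyclopentyl member, and in the cyanomethyl member a methylene that carries a cyano group. Each reactant is an allyl vinyl ether. O9 joins a vinyl unit, in which C3 is bonded to O9 and C7 is the methylene end, to an allyl unit, in which the methylene C8 is bonded to O9 and a cis double bond links C4 to C1. The changed group stands directly on C1, an atom that gains a bond. In both reactions C7-C1 forms and O9-C8 breaks. C3-O9 rises to a double bond and C8-C4 rises to a double bond, while C7-C3 drops to a single bond and C4-C1 drops to a single bond. At the transition state the reacting atoms form a ring of six atoms, in a chair shape. Each product is an aldehyde with C3 as the carbonyl carbon and C7 as the methylene next to it. C7 leads to C1, which bears the vinyl unit of C4 and C8 and keeps its cyclopentyl or cyanomethyl group.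

The numbers compared are electronic energies in the gas phase; at 1.0 kcal/mol or less a gap counts as too close to call; for either member a barrier is the height above the reactant at its lowest located minimum; both levels use one set of geometries, optimised at B3LYP-D3(BJ)/def2-SVP.

For the cyclopentyl member the barrier at B3LYP/def2-SVP is 32.7 kcal/mol, for the cyanomethyl member it is 31.6 kcal/mol: the cyanomethyl member has the lower barrier, by 1.1 kcal/mol.

The barriers at B3LYP-D3(BJ)/def2-SVP are 27.5 kcal/mol for the cyclopentyl member and 27.8 kcal/mol for the cyanomethyl member; the gap, 0.3 kcal/mol, is too close to call.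

From B3LYP/def2-SVP to B3LYP-D3(BJ)/def2-SVP the cyclopentyl member's barrier moves by -5.2 kcal/mol and the cyanomethyl member's by -3.8 kcal/mol; the gap between the two, counted as the cyanomethyl member's barrier less the cyclopentyl member's, changes from -1.1 kcal/mol to +0.3 kcal/mol, by 1.4 kcal/mol.

With 1,500 pairs of 1,538 reactions of this class counted, the sizes of the moves have these medians: 3.3 kcal/mol for a barrier, 0.5 kcal/mol for a gap; for eight of ten gaps the move is 1.0 kcal/mol or less; 877 of the pairs have a gap that is called at B3LYP/def2-SVP: at B3LYP-D3(BJ)/def2-SVP the order is kept in 732 of these, turned round in none and too close to call in 145; this pair is among those counted.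

As for a further pair of this class, the gap at B3LYP/def2-SVP carries over to B3LYP-D3(BJ)/def2-SVP as it is, within 1.0 kcal/mol in eight cases of ten; against a gap's 0.5 kcal/mol, a barrier's own median move is 3.3 kcal/mol: twice as much or more; none of these numbers says how accurate either level is.

Here the gap moves by 1.4 kcal/mol, which is beyond the allowance of 1.0 kcal/mol; the order of the two is called at B3LYP/def2-SVP and too close to call at B3LYP-D3(BJ)/def2-SVP.

How often such an estimate holds was counted on some computed cases of the class; for further cases it may hold less often.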